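`C1COC([CH2:8]/[CH:4]=[CH:3]\[CH:11]=[CH:6]/[CH:5]=[CH2:7])O1>>C1COC(/[CH:8]=[CH:4]/[CH:3]=[CH:11]\[CH:6]=[CH:5]/[CH3:7])O1`

`C1CC([CH2:8]/[CH:4]=[CH:3]\[CH:11]=[CH:6]/[CH:5]=[CH2:7])C1>>C1CC(/[CH:8]=[CH:4]/[CH:3]=[CH:11]\[CH:6]=[CH:5]/[CH3:7])C1`

The two reactions shown share their class: either one, taken from left to right as drawn, is a [1,7]-sigmatropic hydrogen shift.

The 1,3-dioxolan-2-yl member and the cyclobutyl member share one seven-carbon chain of C8, C4, C3, C11, C6, C5 and C7, and one migrating hydrogen, H8. On the left-hand side of each reaction, C8 is a saturated carbon that carries H8 and a ring group, and the chain holds three double bonds, C4-C3, C11-C6 and C5-C7, with C7 as its methylene end. On the right-hand side, C7 is a methyl end that carries the former H8, and C8 is an alkene carbon bearing the ring group. The bond changes are alike in both members: H8-C7 is new on the right-hand side, and H8-C8 is gone. C8-C4, C3-C11 and C6-C5 each rise to a double bond, while C4-C3, C11-C6 and C5-C7 each drop to a single bond. The one group that is changed is the ring on C8. In the 1,3-dioxolan-2-yl member it is a five-membered ring with two oxygen atoms, bonded through the carbon between them; in the cyclobutyl member it is a four-membered ring of carbon atoms. On both sides of each reaction the group sits directly on C8, an atom whose bonds change, at the chain end opposite C7.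

A difference of 1.0 kcal/mol or less is too close to call; above that, the lower reaction energy is the more negative or less positive one; only the medium changes; the reaction energies stay electronic and at B3LYP-D3(BJ)/def2-SVP; both reaction energies are defined alike: the difference between the reactant and the product, each at its lowest located minimum, with the left-hand side subtracted; the four numbers rest on the structures optimised in the gas phase.

The 1,3-dioxolan-2-yl member's reaction energy in the gas phase amounts to -0.6 kcal/mol, the cyclobutyl member's to -3.4 kcal/mol; the two differ by 2.8 kcal/mol, with the cyclobutyl member the lower.

The reaction energies in a conductor-like polarizable continuum model of acetonitrile are -1.0 kcal/mol (the 1,3-dioxolan-2-yl member) and -3.5 kcal/mol (the cyclobutyl member); the difference comes to 2.5 kcal/mol, and the lower value belongs to the cyclobutyl member.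

The cyclobutyl member's reaction energy less the 1,3-dioxolan-2-yl member's equals the energy of an exchange on paper, in which the cyclobutyl member's reaction runs forwards and the 1,3-dioxolan-2-yl member's backwards.

On going from the gas phase to the conductor-like model of acetonitrile the reaction energy of the 1,3-dioxolan-2-yl member shifts by -0.4 kcal/mol, the one of the cyclobutyl member by -0.1 kcal/mol; with its sign, the difference is -2.8 kcal/mol before and -2.5 kcal/mol after the change, 0.3 kcal/mol apart.

In this class, where 140 pairs of 63 reactions are counted, one reaction energy shifts by 0.2 kcal/mol and a pair's difference by 0.2 kcal/mol (median sizes); in eight pairs out of ten the difference changes by 0.6 kcal/mol at most; ranking is possible in the gas phase for 90 pairs: in the conductor-like model of acetonitrile the ranking comes out the same in 87, opposite in none, too close to call in 3; this pair was itself counted.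

If the pair is a new one of this class, the difference in the gas phase serves as the estimate in the conductor-like model of acetonitrile, to within 0.6 kcal/mol eight times out of ten; in 87 of the 90 ranked pairs the lower member stays the same; single reaction energies are shifted no more than differences in this class: 0.2 kcal/mol against 0.2 kcal/mol in the median; the 0.6 kcal/mol reflects how the differences scatter, not how accurate the continuum model is.

The rule, applied to this pair, misses by 0.3 kcal/mol, within the 0.6 kcal/mol allowed; in the gas phase as in the conductor-like model of acetonitrile, the lower reaction energy belongs to the cyclobutyl member.

How often such an estimate holds was counted on some computed cases of the class; for further cases it may hold less often.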